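Which bonds have to be made and broken in `COC[C:7]1=[C:2](C)[C@:4]2(C)[N:10]=[N:11][C@H:9]1[N:8]=[N:3]2>>COC[c:7]1[cH:9][n:11][n:10][c:4](C)[c:2]1C.[N:8]#[N:3]`, and what does the step come to between its two sides?

The step drawn here, read from left to right, is a retro-Diels-Alder loss of dinitrogen from the bicyclic adduct of an azine and an alkyne.

Two bonds have to be broken, C4-N3 and N8-C9, and no bond has to be made between atoms that are apart in the reactant. The reactant, `COC[C:7]1=[C:2](C)[C@:4]2(C)[N:10]=[N:11][C@H:9]1[N:8]=[N:3]2`, is bicyclic: C4 and C9 are its bridgeheads, and three bridges of two atoms each join them, namely N3 and N8, N10 and N11, C2 and C7. Breaking C4-N3 and N8-C9 takes out the bridge of N3 and N8 whole, and this pair of atoms leaves as dinitrogen, `[N:8]#[N:3]`. N3-N8 rises from a double to a triple bond. The two remaining bridges and the two bridgeheads make up the six-membered ring of the other product, `COC[c:7]1[cH:9][n:11][n:10][c:4](C)[c:2]1C`, a pyridazine in which N10 and N11 are the adjacent ring nitrogens. In the reactant, N11-N10 and C2-C7 are drawn as double bonds, and C4-N10, C4-C2, C9-N11 and C9-C7 as single bonds; in the product these are drawn alike as bonds of the pyridazine ring. C4 carries a methyl group and C9 a hydrogen; each is drawn as a stereocentre in the reactant, and neither is one in the product. C2 carries a methyl group and C7 the methoxymethyl group.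

The class is one in which one molecule becomes two; the two reaction energies told here are taken between the separate, relaxed molecules of the two sides, as the product side's energy less the reactant side's; geometries, harmonic frequencies and energies are all computed at B3LYP-D3(BJ)/def2-SVP in the gas phase; each species counts as an ideal gas at 1 atm, 298.15 K. This step's reaction energy: -58.0 kcal/mol in electronic energy, -71.4 kcal/mol in free energy; the correction is -13.4 kcal/mol. The entropy term alone comes to -12.5 kcal/mol: two molecules move and turn freely where one did, and what was vibration is now free motion; zero-point energy and thermal enthalpy make up the other -0.9 kcal/mol of the correction. Over 8,144 computed steps of every class in which one molecule becomes two (up to 24 non-hydrogen atoms), -15.1 kcal/mol is the median correction, and from -17.1 kcal/mol to -13.3 kcal/mol lie four in five; where no class is known, take 15.1 kcal/mol off the electronic reaction energy and keep a margin of 2.0 kcal/mol. That margin comes from the steps counted, most of which lose a small molecule, and does not hold for every class: many steps that split a molecule take off about 18 kcal/mol. In this one class 44 steps are counted: median correction -13.4 kcal/mol, four fifths of them between -14.2 kcal/mol and -13.1 kcal/mol; this step's own correction lies inside that range. The finer rule puts the reaction energy in free energy of a further step of the class at its electronic reaction energy less 13.4 kcal/mol, margin 0.8 kcal/mol (how far that range reaches from its median); neither margin says how accurate a reaction energy is at this level: each measures the spread of the correction. The coarser rule, worked on this step, gives -73.1 kcal/mol where the calculation has -71.4 kcal/mol: 1.7 kcal/mol apart, inside the coarser rule's margin of 2.0 kcal/mol. With the class's median, -58.0 kcal/mol less 13.4 kcal/mol, the estimate for this step, -71.4 kcal/mol, meets the computed value to the tenth; on this step the class's rule is the closer of the two.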